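`N#C[C:4]1=[C:7](c2ccccc2F)[C@H:5]2O[C@@H:3]1[CH:8]=[CH:6]2`

Exam question: for the step below, which numbers can be called its barrier, and how high is each?

The reactant is a bicycle. C4 carries the cyano group and C7 carries the fluorophenyl group, and these two atoms share a double bond. C3 and C5 are the bridgehead carbons, each with one hydrogen, and the ring oxygen joins them. C3 is also bonded to C4 and C8, and C5 to C7 and C6. C6 and C8 share the second double bond of the bicycle.

The step as drawn is `N#C[C:4]1=[C:7](c2ccccc2F)[C@H:5]2O[C@@H:3]1[CH:8]=[CH:6]2>>N#C[c:4]1[c:7](-c2ccccc2F)[cH:5]o[cH:3]1.[CH:6]#[CH:8]`.

The step drawn here, read from left to right, is a retro-Diels-Alder loss of an alkyne from a 7-oxanorbornadiene to a furan. C5-C6 and C3-C8 break, and C6-C8 rises to a triple bond.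

The forecaster reasoned that forming the furan and opening the bicycle would drive the step. It reasoned that making a triple bond and losing two carbon-carbon single bonds would work against that. The forecaster concluded that the reaction would run downhill. The forecaster judged the influence of the cyano and fluorophenyl groups on the barrier to be secondary because they sat off the breaking bonds. It reasoned that the six-electron cyclic array would be well aligned in the rigid bicycle.

A convention comes first: energies are given in electronic energy at ωB97M-V/def2-TZVP//B3LYP-D3(BJ)/def2-SVP in the gas phase, unless something else is named, and a barrier is counted from the reactant at its lowest located minimum. The saddle point stands at a barrier in electronic energy above the reactant at its lowest located minimum at ωB97M-V/def2-TZVP//B3LYP-D3(BJ)/def2-SVP in the gas phase that comes to 43.1 kcal/mol. On the height of the climb: the blind forecast of 31.0 kcal/mol for the barrier in electronic energy above the reactant at its lowest located minimum at ωB97M-V/def2-TZVP//B3LYP-D3(BJ)/def2-SVP in the gas phase lies 12.1 kcal/mol under the calculated value.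

The same saddle point can carry other kinds of energy. With zero-point energy, the calculation has a barrier in electronic energy with zero-point energy above the reactant at its lowest located minimum at ωB97M-V/def2-TZVP//B3LYP-D3(BJ)/def2-SVP in the gas phase that comes to 39.8 kcal/mol. The enthalpy counterpart is a barrier in enthalpy above the reactant at its lowest located minimum at ωB97M-V/def2-TZVP//B3LYP-D3(BJ)/def2-SVP in the gas phase that comes to 40.4 kcal/mol.

The free energy of activation is the free-energy gap between the reactant and the saddle point, the quantity that enters the rate of the step.

The harmonic treatment yields a barrier in free energy (harmonic, 1 atm) above the reactant at its lowest located minimum at ωB97M-V/def2-TZVP//B3LYP-D3(BJ)/def2-SVP in the gas phase that comes to 39.3 kcal/mol. Treating the low modes after Grimme yields a barrier in free energy (low modes after Grimme, 1 atm) above the reactant at its lowest located minimum at ωB97M-V/def2-TZVP//B3LYP-D3(BJ)/def2-SVP in the gas phase that comes to 39.4 kcal/mol. A change of standard state then brings a barrier in free energy (harmonic, 1 M) above the reactant at its lowest located minimum at ωB97M-V/def2-TZVP//B3LYP-D3(BJ)/def2-SVP in the gas phase that comes to 39.3 kcal/mol. Its counterpart with the Grimme treatment is a barrier in free energy (low modes after Grimme, 1 M) above the reactant at its lowest located minimum at ωB97M-V/def2-TZVP//B3LYP-D3(BJ)/def2-SVP in the gas phase that comes to 39.4 kcal/mol.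

The next variable is the level of theory, with the structures kept.

On the geometries optimised at B3LYP-D3(BJ)/def2-SVP, the saddle point's and those of the minima on both sides, the barrier in electronic energy above the reactant at its lowest located minimum in the gas phase comes to 39.1 kcal/mol at B3LYP-D3(BJ)/def2-SVP, 39.8 kcal/mol at M06-2X/def2-TZVP, 43.7 kcal/mol at PBE0-D3(BJ)/def2-TZVP, 44.2 kcal/mol at ωB97X-D/def2-TZVP and 43.1 kcal/mol at ωB97M-V/def2-TZVP. Taken one at a time, going from B3LYP-D3(BJ)/def2-SVP to M06-2X/def2-TZVP//B3LYP-D3(BJ)/def2-SVP, in electronic energy in the gas phase, moves the barrier, counted from the reactant at its lowest located minimum, by 0.7 kcal/mol, which counts as about the same. In the same comparison, going from B3LYP-D3(BJ)/def2-SVP to PBE0-D3(BJ)/def2-TZVP//B3LYP-D3(BJ)/def2-SVP, in electronic energy in the gas phase, raises the barrier, counted from the reactant at its lowest located minimum, by 4.6 kcal/mol. The last comparison concerns the remaining functional: going from B3LYP-D3(BJ)/def2-SVP to ωB97X-D/def2-TZVP//B3LYP-D3(BJ)/def2-SVP, in electronic energy in the gas phase, raises the barrier, counted from the reactant at its lowest located minimum, by 5.1 kcal/mol.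

What remains is where the step leads. The path ends with a reaction energy in electronic energy between the minima at the two ends of the path at ωB97M-V/def2-TZVP//B3LYP-D3(BJ)/def2-SVP in the gas phase that comes to 16.4 kcal/mol. The calculation also shows a reaction energy in electronic energy between the minima at the two ends of the path at B3LYP-D3(BJ)/def2-SVP in the gas phase that comes to 14.9 kcal/mol. The step has a reaction energy in electronic energy between the separate, relaxed molecules of the two sides at ωB97M-V/def2-TZVP//B3LYP-D3(BJ)/def2-SVP in the gas phase that comes to 19.6 kcal/mol. The blind forecast of -17.0 kcal/mol for the reaction energy in electronic energy between the separate, relaxed molecules of the two sides at ωB97M-V/def2-TZVP//B3LYP-D3(BJ)/def2-SVP in the gas phase lies 36.6 kcal/mol under the calculated value.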